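`CC(=O)[N-:2]/[N+:1](C)=[N:7]/C(F)F.CO[C:6]#[CH:5]>>CO[C:6]1=[CH:5][N:7](C(F)F)[N:1](C)[N:2]1C(C)=O`

`CC(=O)[N-:2]/[N+:1](C)=[N:7]/C(F)F.Cl[C:6]#[CH:5]>>CC(=O)[N:2]1[N:1](C)[N:7](C(F)F)[CH:5]=[C:6]1Cl`

The two reactions shown share their class: either one, taken from left to right as drawn, is a 1,3-dipolar cycloaddition of an azimine to an alkyne.

The left-hand side of the methoxy member and of the chloro member holds the same azimine, with the nitrogen atoms N2, N1 and N7 in a row. N2 carries the acetyl group and the formal negative charge, N1 the methyl group and the formal positive charge, and N7, doubly bonded to N1, the difluoromethyl group. The second molecule on the left-hand side is a terminal alkyne, whose triple bond joins C5, which bears a hydrogen atom, to C6. The right-hand side of each reaction is one neutral molecule with a five-membered ring of N2, N1, N7, C5 and C6. Two bonds form, N7-C5 and N2-C6, and they close this ring. N7-N1 drops to a single bond, C5-C6 is a triple bond on the left-hand side and a double bond on the right-hand side, and the formal charges on N2 and N1 are gone. The one group changed is the group on C6: a methoxy group, bonded through its oxygen, in the methoxy member, and a chlorine atom in the chloro member. On each side it sits directly on an atom whose bonds change: an alkyne carbon on the left-hand side, and on the right-hand side a ring carbon bonded to N2.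

The four reaction energies are electronic energies, computed for the gas phase; structures are not part of the comparison: reactants and products are those optimised at B3LYP-D3(BJ)/def2-SVP for both levels; for both members the reaction energy is taken between the separate, relaxed molecules of the two sides, right-hand side less left-hand side; lower means further towards the negative; at 1.0 kcal/mol or less apart, two reaction energies are too close to call.

The reaction energies at B3LYP-D3(BJ)/def2-SVP are -73.0 kcal/mol (the methoxy member) and -71.4 kcal/mol (the chloro member); the methoxy member's reaction energy is the lower of the two, by 1.6 kcal/mol.

At ωB97M-V/def2-TZVP the reaction energy of the methoxy member is -72.1 kcal/mol and that of the chloro member -71.5 kcal/mol, 0.6 kcal/mol from each other: no lower member is named.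

On paper, the chloro member's reaction forwards and the methoxy member's backwards add up to an exchange, whose energy is the chloro member's reaction energy less the methoxy member's.

The shifts from B3LYP-D3(BJ)/def2-SVP to ωB97M-V/def2-TZVP are +0.9 kcal/mol (the methoxy member) and -0.1 kcal/mol (the chloro member); with its sign, the difference is +1.6 kcal/mol before and +0.6 kcal/mol after the change, 1.0 kcal/mol apart.

In this class, where 570 pairs of 377 reactions are counted, the median sizes are 1.6 kcal/mol for the shift of a reaction energy and 1.1 kcal/mol for the change of a difference; in eight pairs out of ten the change stays at 2.0 kcal/mol or less; a lower member can be named at B3LYP-D3(BJ)/def2-SVP in 447 pairs: at ωB97M-V/def2-TZVP the same member is lower in 417, the other in 1, and the call is too close in 29; this pair was itself counted.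

For one more pair from the class, the difference at B3LYP-D3(BJ)/def2-SVP serves as the estimate at ωB97M-V/def2-TZVP, to within 2.0 kcal/mol eight times out of ten; the ranking is kept in 417 of 447 ranked pairs; single reaction energies are shifted more, but less than twice as much: 1.6 kcal/mol against 1.1 kcal/mol in the median; what is measured is the change of level, not the error of either level.

For this pair the rule is off by 1.0 kcal/mol, a miss within the 2.0 kcal/mol that covers eight pairs in ten; and a ranking is possible at B3LYP-D3(BJ)/def2-SVP (the methoxy member lower) but not at ωB97M-V/def2-TZVP.

How often such an estimate holds was counted on some computed cases of the class; for further cases it may hold less often.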